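On seeing the structures, the forecaster thought of a cycloaddition in which a diazo compound adds across a terminal alkene. The drawn structures say this much: partner A is `COC(=O)[C:3](C#N)=[N+:2]=[N-:6]`, which bears N2, C3 and N6, and partner B is `[CH2:1]=[CH:7]CC#N`, which bears C1 and C7. In the product, C3, N2, N6, C7 and C1 make up a five-membered ring, so two new bonds are needed. C3-C1 forms, and N6-C7 forms. C3 carries an ester group and a cyano group, and C7 carries a cyanomethyl group, while C1 is the unsubstituted end of the alkene.

Which of the two new bonds would be the shorter at the saddle point? The forecaster reasoned, probably mistakenly, that the two groups on C3 make the diazo compound electrophilic at that carbon; such a compound is usually electrophilic at the terminal nitrogen, here N6. It reasoned that the alkene would donate from its filled pi orbital into the empty orbital of the diazo compound, and, on the same premise, that this empty orbital would weigh heaviest on C3, though in fact it probably weighs more on the nitrogens. The forecaster thought that the alkene would donate best from C1. The carbon-carbon contact was therefore expected to be the shorter, and the nitrogen-carbon contact was expected to be clearly the longer. The forecaster argued that C3 is on its way to a quaternary centre, so that even the shorter contact should stay rather long.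

How high would the climb be? The forecaster judged that the groups on C3 should help, but that the alkene should be a poor donor. It expected a middling barrier above the complex of the two molecules.

Where on the path would the saddle point lie? The forecaster reasoned that the reaction should release energy and that the forming bonds should still be long, so that the saddle point should come early.

Now the optimised geometry, in which the reacting atoms form a ring of five atoms. The carbon-carbon contact comes out as C3-C1 measuring 2.23 Å at the transition state, against C3-C1 measuring 1.54 Å at the product end of the path. On this distance, the blind forecast of 2.28 Å for C3-C1 at the transition state was 0.05 Å too long, which counts as a hit.

What of the contact from nitrogen to carbon? The saddle point has N6-C7 measuring 2.13 Å, and the ring ends with N6-C7 measuring 1.48 Å at the product end of the path. The blind forecast of 2.50 Å for N6-C7 at the transition state was 0.37 Å too long.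

How far have the bonds come? A word on the measures is due here: the bond orders are of Wiberg's kind, in the IAO basis and the charges are IAO charges, at B3LYP-D3(BJ)/def2-SVP. By these measures, C3-C1 has made 36% of its change in bond order at the transition state, and N6-C7 has made 38% of its change in bond order. Along the path as a whole, along the path N6-C7 and C3-C1 change together. As to the place of the saddle point, the blind forecast that the transition state would be early holds: the transition state is early.

What does it cost to bring each molecule into shape? For the energies, what follows is electronic energy at ωB97X-D/def2-TZVP on geometries from B3LYP-D3(BJ)/def2-SVP in the gas phase wherever nothing else is named, with each barrier counted from the complex of the two partners. Split into parts, the 25.4 kcal/mol of electronic energy to distort partner A, the 9.1 kcal/mol of electronic energy to distort partner B and the electronic interaction energy of -17.7 kcal/mol between them add up to the barrier of 16.8 kcal/mol in electronic energy above the separated molecules at B3LYP-D3(BJ)/def2-SVP in the gas phase.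

That leaves the end of the path and the height of the climb. The ring closure comes with a reaction energy of -22.8 kcal/mol in electronic energy between the minima at the two ends of the path at ωB97X-D/def2-TZVP//B3LYP-D3(BJ)/def2-SVP in the gas phase. The calculation finds a 27.5 kcal/mol barrier in electronic energy above the complex of the two partners at ωB97X-D/def2-TZVP//B3LYP-D3(BJ)/def2-SVP in the gas phase. Concerning that height, the blind forecast of 19.0 kcal/mol for the barrier in electronic energy above the complex of the two partners at ωB97X-D/def2-TZVP//B3LYP-D3(BJ)/def2-SVP in the gas phase was 8.5 kcal/mol too low.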